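The ring of atoms in which the bonds change belongs to the saddle point of this step, and it is read from the reaction as drawn: `C=C[CH:3](C[C:7](C)=[O:5])[OH:2]>>C=C[C:3](C[CH:7](C)[OH:5])=[O:2]`. In this step a carbon-hydrogen bond forms, a hydrogen-oxygen bond forms, a carbon-hydrogen bond breaks, a hydrogen-oxygen bond breaks, a carbon-oxygen single bond becomes a double bond and a carbon-oxygen double bond becomes a single bond; the steps of its class, steps that start from one molecule, taken from two public data sets and computed anew, all share this pattern of bonds between the same elements. The class takes in which changing bonds share an atom and leaves out all else in a structure; in size the members go up to 10 non-hydrogen atoms.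

At the saddle point the ring holds six atoms, in the sequence C3, H3, C7, O5, H2, O2. The reactant, `C=C[CH:3]([OH:2])C[C:7](C)=[O:5]`, is an open chain of six carbon atoms that carries a hydroxyl group and a ketone group. C3 bears the hydroxyl oxygen O2 with its hydrogen H2, the hydrogen H3, a vinyl group and a methylene carbon. That methylene carbon is the one atom between C3 and C7. C7 bears a methyl group and the doubly bonded oxygen O5. At C3, C3-H3 breaks, O2-H2 breaks, and C3-O2 rises to a double bond. At C7, C7-H3 forms, O5-H2 forms, and C7-O5 drops to a single bond. H3 is bonded to carbon on both sides of the arrow, and H2 to oxygen. New in the product, `C=C[C:3](=[O:2])C[CH:7](C)[OH:5]`, are the ketone group at C3, next to the vinyl group, and the hydroxyl group at C7, whose carbon now bears H3 and the methyl group.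

In this class one molecule passes through the saddle point; its barriers here are measured from the minimum at the reactant end of the path, at B3LYP-D3(BJ)/def2-SVP, gas phase, on that level's own geometries and harmonic frequencies. Zero-point energy is what a molecule's vibrations keep at absolute zero; a barrier takes in its change from starting point to saddle point. This step's barrier is 53.4 kcal/mol in electronic energy and 48.6 kcal/mol with zero-point energy: a correction of -4.8 kcal/mol. Four in five of 76 counted steps of the class show a correction from -5.1 kcal/mol to -3.3 kcal/mol, median -4.2 kcal/mol; this step's correction lies inside that range. Taking 4.2 kcal/mol off the electronic barrier of each of these steps gave the one with zero-point energy to within 0.9 kcal/mol in at least four cases in five: the margin to keep. Here: 49.2 kcal/mol with the median correction, 48.6 kcal/mol by the calculation: 0.6 kcal/mol apart, inside the margin.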